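`CCOC(=O)[C:9]1=[C:7](C)[N:4](C)[C:1](=[O:2])[C:5]1=[O:6]>>CCOC(=O)[C:9](/[C:7](C)=[N:4]/C)=[C:5]=[O:6].[C-:1]#[O+:2]`

`C[C:7]1=[C:9](Br)[C:5](=O)[C:1](=[O:2])[N:4]1C>>C/[C:7]([C:9](Br)=[C:5]=O)=[N:4]\C.[C-:1]#[O+:2]`

The two reactions drawn here belong to one class: read from left to right, each is a loss of carbon monoxide from a pyrrole-2,3-dione to an imidoylketene.

What stays the same in both reactions is the ring and the way it opens. Each reactant is a five-membered ring of one nitrogen and four carbons. In the ethoxycarbonyl member and in the bromo member alike, N4 carries a methyl group and is bonded to C1 and C7; C7 carries another methyl group and is double-bonded to C9; C1 and C5 are adjacent carbonyl carbons, and C5 is bonded to C9. Two bonds break, N4-C1 and C1-C5, and no new bond forms between separate atoms. C1 departs with its oxygen O2 as carbon monoxide. N4-C7 rises to a double bond, C5-C9 rises to a double bond, C1-O2 rises to a triple bond, and C9-C7 drops to a single bond. The one group that is changed stands on C9: an ethoxycarbonyl group in the ethoxycarbonyl member, a bromine atom in the bromo member. C9 is an end of neither broken bond; it stands next to C5, an end of C1-C5. The products are carbon monoxide and an open chain in which C7 is double-bonded to N4 and singly bonded to C9, while C9, bearing the changed group, is double-bonded to C5, the carbonyl carbon of the ketene.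

Both members' barriers are counted from the reactant at its lowest located minimum; no lower barrier is named where the two lie within 1.0 kcal/mol; each structure is the one optimised at B3LYP-D3(BJ)/def2-SVP, whatever the level of its energy; the numbers compared are electronic energies in the gas phase. At B3LYP/def2-SVP one finds a barrier of 48.5 kcal/mol for the ethoxycarbonyl member and of 51.0 kcal/mol for the bromo member; between the two lies a gap of 2.5 kcal/mol, the ethoxycarbonyl member being the lower. The ethoxycarbonyl member's barrier stands at 48.1 kcal/mol and the bromo member's at 50.7 kcal/mol at B3LYP-D3(BJ)/def2-SVP: the two lie 2.6 kcal/mol apart, and the ethoxycarbonyl member has the lower barrier. With the change of level the ethoxycarbonyl member's barrier moves by -0.4 kcal/mol and the bromo member's by -0.3 kcal/mol; the gap, the bromo member's barrier less the ethoxycarbonyl member's, goes from +2.5 kcal/mol to +2.6 kcal/mol: a move of 0.1 kcal/mol. Over 202 counted pairs, made of 139 reactions of this class, a barrier's move has a median size of 0.6 kcal/mol, a gap's move one of 0.2 kcal/mol, and eight of ten gaps move by no more than 0.3 kcal/mol; counted over the 143 pairs whose gap is called at B3LYP/def2-SVP: the same order at B3LYP-D3(BJ)/def2-SVP in 136, the other order in none, too close to call in 7; the count holds this pair too. For a further pair of this class, the estimate of the gap at B3LYP-D3(BJ)/def2-SVP is the gap at B3LYP/def2-SVP, to within 0.3 kcal/mol in eight cases of ten; a single barrier is another matter: its median move, 0.6 kcal/mol, is at least twice the gap's, 0.2 kcal/mol; what is counted is how the change of level carries through a pair, not the error of either level. The gap of this pair moves by 0.1 kcal/mol, which lies within the 0.3 kcal/mol of eight in ten; the ethoxycarbonyl member has the lower barrier at B3LYP/def2-SVP and at B3LYP-D3(BJ)/def2-SVP alike: the order holds.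

How often such an estimate holds was counted on some computed cases of the class; for further cases it may hold less often.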